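At first sight the forecaster thought that both molecules were electronically handicapped. To the forecaster, one of them would be a poor giver of electrons and the other only a somewhat improved taker.

What does the drawing hold? The step as drawn runs `FC(F)(F)[C:2]([CH:8]=[CH2:3])=[CH2:6].FC[CH:5]=[O:1]>>FC[C@H:5]1[CH2:3][CH:8]=[C:2](C(F)(F)F)[CH2:6][O:1]1`. As drawn, from left to right, this step is a hetero-Diels-Alder reaction of a diene with a heterodienophile. Partner A is `[CH2:3]=[CH:8][C:2](=[CH2:6])C(F)(F)F`, which bears C2, C3, C6 and C8, and partner B is `[O:1]=[CH:5]CF`, which bears O1 and C5. Read off the drawing, C2 carries the trifluoromethyl group and is bonded to C6 and C8, and C3 is the vinyl end joined to C8. C5 carries the fluoromethyl group and is double-bonded to O1. In the product a ring of six atoms runs through O1, C5, C3, C8, C2 and C6 and back to O1. Two bonds form, C3-C5 and C6-O1. C8-C2 rises to a double bond, while C3-C8, C2-C6 and C5-O1 each drop to a single bond.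

How high should the barrier be? The forecaster reasoned that the trifluoromethyl group on C2 would drain electron density from partner A. That drain should leave a weak nucleophile. It thought that the fluoromethyl group would make partner B a somewhat better electrophile than a plain alkyl aldehyde. The forecaster concluded that electrons would still flow from diene to carbonyl, but that this flow would be weak. It inferred its barrier from that weakness.

Where should the forming bonds stand at the transition state? The forecaster argued that C5 would be the electrophilic end of partner B. C3 should be the most nucleophilic end of partner A because it lies remote from C2. C3-C5 should therefore be well advanced at the transition state. The forecaster expected C6-O1 to lag substantially because C6 would be a methylene next to an electron-poor C2.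

What look should that give the transition state? The forecaster reasoned that one short and one long forming bond would put it around the middle of the path. It concluded that the ring would be clearly recognizable but unclosed, and that the transition state would be central.

Does the computed path pause anywhere? Along the path the bonds change in one stage.

How long are the forming bonds at the saddle point? The optimised structure has C3-C5 measuring 2.06 Å at the transition state. The forecast of 2.05 Å for C3-C5 turned out 0.01 Å too short, which counts as a hit. This bond then settles with C3-C5 measuring 1.53 Å at the product end of the path. Next comes the carbon-oxygen bond, with C6-O1 measuring 2.00 Å at the transition state. The forecast of 2.45 Å for C6-O1 turned out 0.45 Å too long. That bond then settles with C6-O1 measuring 1.41 Å at the product end of the path.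

How far have the bonds come at that point? The bond orders are of Wiberg's kind, in the IAO basis and the charges are IAO charges, at B3LYP-D3(BJ)/def2-SVP. The two forming bonds show a C3-C5 bond order of 0.44 at the transition state and a C6-O1 bond order of 0.38. Inside partner A the saddle point has a C8-C2 bond order of 1.37, a C3-C8 bond order of 1.44 and a C2-C6 bond order of 1.44. Partner B there carries a C5-O1 bond order of 1.44. C3-C5 stands at 44% of its change in bond order, and C6-O1 stands at 38% of its change in bond order. The two forming bonds have made 41% of their change in bond order on average. The blind forecast that the transition state would be central holds: the transition state is central.

How much charge has crossed between the molecules by then? Partner A has given up 0.17 e of charge at the transition state, and partner B has taken up 0.17 e of charge at the transition state.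

Now the energies. The setting, unless another is named: electronic energy, ωB97M-V/def2-TZVP//B3LYP-D3(BJ)/def2-SVP, the gas phase, with a barrier measured from the separated molecules. The step as a whole carries a reaction energy of -32.2 kcal/mol in electronic energy between the separate, relaxed molecules of the two sides at ωB97M-V/def2-TZVP//B3LYP-D3(BJ)/def2-SVP in the gas phase.

What does the climb consist of? It can be split into the cost of bending each partner and the interaction between the bent pair. The 24.3 kcal/mol of electronic energy to distort partner A, the 12.7 kcal/mol of electronic energy to distort partner B and the electronic interaction energy of -23.1 kcal/mol between them add up to the barrier of 13.9 kcal/mol in electronic energy above the separated molecules at B3LYP-D3(BJ)/def2-SVP in the gas phase. The electronic distortion energy of partner B at B3LYP-D3(BJ)/def2-SVP in the gas phase, 12.7 kcal/mol, is smaller than that of partner A, 24.3 kcal/mol.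

Does a surrounding medium move the climb? At B3LYP-D3(BJ)/def2-SVP, in electronic energy, a conductor-like polarizable continuum model of acetonitrile in place of the gas phase raises the barrier, counted from the separated molecules, by 1.5 kcal/mol. At B3LYP-D3(BJ)/def2-SVP, in electronic energy, a conductor-like polarizable continuum model of toluene in place of the gas phase moves the barrier, counted from the separated molecules, by 0.8 kcal/mol: the two values count as about the same.

How high, finally, is the barrier from one method to the next? On the geometries optimised at B3LYP-D3(BJ)/def2-SVP, the saddle point's and those of the minima on both sides, the barrier in electronic energy above the separated molecules in the gas phase comes to 13.9 kcal/mol at B3LYP-D3(BJ)/def2-SVP, 20.8 kcal/mol at B3LYP/6-31G(d), 19.1 kcal/mol at M06-2X/6-311+G(d,p), 16.1 kcal/mol at M06-2X/6-31G(d) and 20.6 kcal/mol at ωB97M-V/def2-TZVP. The blind forecast of 26.0 kcal/mol for the barrier in electronic energy above the separated molecules at ωB97M-V/def2-TZVP//B3LYP-D3(BJ)/def2-SVP in the gas phase turned out 5.4 kcal/mol too high.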